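Read from the drawn reactant `[H]/N=[C:2](/N)[N:5](N)/[C:3](N)=[CH:4]\C`, the atom at the centre of the change is N5. It carries three substituents: an amino group, the amidine carbon C2, and the alkene carbon C3. C2 in turn bears an imino nitrogen and an amino group. C3 bears an amino group and is doubly bonded to C4, which holds one hydrogen and a methyl group. In the product `[H]/N=[C:2](/N)[CH:4](C)/[C:3](N)=[N:5]/N` the amidine carbon sits on C4, and N5 keeps its amino group.

The bookkeeping of the step can be taken from these two drawings. N5-C2 breaks. C2-C4 forms. N5-C3 rises to a double bond, and C3-C4 drops to a single bond. The amidine group thus moves from the nitrogen end to the carbon end of the three-atom unit N5, C3, C4. At the saddle point the reacting atoms C2, N5, C3 and C4 form a ring of four atoms. The saddle point and the minima on both sides of it were optimised at B3LYP-D3(BJ)/def2-SVP; every other level discussed below is a single point on those geometries.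

Two questions are open for this case. How high is the barrier of the shift at the geometry's own level, and what number does each of the other levels return for it? How much energy separates the two minima at each level?

A convention is needed at this point: barriers are counted from the minimum at the reactant end of the path; unless something else is named they are given in electronic energy, in the gas phase, at B3LYP-D3(BJ)/def2-SVP. For the migration of C2, the calculation finds that the barrier in electronic energy above the minimum at the reactant end of the path in the gas phase, always with the saddle point and the minima on both sides as optimised at B3LYP-D3(BJ)/def2-SVP, comes to 46.0 kcal/mol at B3LYP-D3(BJ)/def2-SVP, 45.3 kcal/mol at B3LYP/def2-SVP, 46.6 kcal/mol at M06-2X/def2-TZVP and 44.7 kcal/mol at ωB97M-V/def2-TZVP.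

The reaction energies form a separate set. The geometry's own level yields a reaction energy of -12.6 kcal/mol in electronic energy between the minima at the two ends of the path at B3LYP-D3(BJ)/def2-SVP in the gas phase. With the dispersion term left out, the result is a reaction energy of -13.1 kcal/mol in electronic energy between the minima at the two ends of the path at B3LYP/def2-SVP//B3LYP-D3(BJ)/def2-SVP in the gas phase. The next level in the series returns a reaction energy of -14.2 kcal/mol in electronic energy between the minima at the two ends of the path at M06-2X/def2-TZVP//B3LYP-D3(BJ)/def2-SVP in the gas phase. The remaining level has a reaction energy of -15.3 kcal/mol in electronic energy between the minima at the two ends of the path at ωB97M-V/def2-TZVP//B3LYP-D3(BJ)/def2-SVP in the gas phase.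

What remains is the distance of each barrier from the one at the geometry's own level, taken in the same order. As for the dispersion correction, at B3LYP-D3(BJ)/def2-SVP, in electronic energy, the D3(BJ) dispersion term moves the barrier, counted from the minimum at the reactant end of the path, by 0.7 kcal/mol, which counts as about the same. For the second comparison, in electronic energy in the gas phase, the change from B3LYP-D3(BJ)/def2-SVP to M06-2X/def2-TZVP//B3LYP-D3(BJ)/def2-SVP moves the barrier, counted from the minimum at the reactant end of the path, by 0.6 kcal/mol, which counts as about the same. For the third, in electronic energy in the gas phase, the change from B3LYP-D3(BJ)/def2-SVP to ωB97M-V/def2-TZVP//B3LYP-D3(BJ)/def2-SVP lowers the barrier, counted from the minimum at the reactant end of the path, by 1.3 kcal/mol.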